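`CC[C:3]1=[C:6](C)[C@:8]2(C)[N:11]=[N:4][C@H:1]1[N:7]=[N:2]2`

Two bonds have to break, C8-N2 and N7-C1, and none has to form between atoms not yet joined: `CC[C:3]1=[C:6](C)[C@:8]2(C)[N:11]=[N:4][C@H:1]1[N:7]=[N:2]2>>CC[c:3]1[cH:1][n:4][n:11][c:8](C)[c:6]1C.[N:7]#[N:2]`. As drawn, from left to right, this step is a retro-Diels-Alder loss of dinitrogen from the bicyclic adduct of an azine and an alkyne. The reactant is a bicyclic molecule whose bridgehead carbons, C1 and C8, are joined by three bridges of two atoms each. In one bridge, C3 and C6 are double-bonded to each other; in the second, N4 and N11; in the third, N2 and N7. C1 is bonded to C3, N4 and N7 and bears one hydrogen. C8 is bonded to C6, N11 and N2 and bears a methyl group. C3 carries an ethyl group and C6 a methyl group. Cleaving C8-N2 and N7-C1 releases the third bridge as dinitrogen, and N2-N7 rises to a triple bond. The other two bridges and both bridgeheads make up the new six-membered ring of the product, with four carbons and two adjacent nitrogens. In this ring C8-N11, C8-C6, C1-N4 and C1-C3 gain double-bond character, and N4-N11 and C6-C3 give up the double bonds drawn in the reactant. Counted from the reactant at its lowest located minimum: electronic energies, gas phase, geometries from B3LYP-D3(BJ)/def2-SVP throughout. The barrier of this step: 1.5 kcal/mol at B3LYP-D3(BJ)/def2-SVP; 2.4 kcal/mol at ωB97M-V/def2-TZVP; the move, +0.9 kcal/mol. The moves of 54 steps computed alike in its class have the median +0.9 kcal/mol; eight of ten are found in the span from +0.7 kcal/mol to +1.1 kcal/mol: this step lies inside that span. Take the barrier at B3LYP-D3(BJ)/def2-SVP of a next step computed alike and add the median of its class; the barrier at ωB97M-V/def2-TZVP should lie within 0.2 kcal/mol of that: in eight of ten cases or more a counted step stayed within the allowance. If nothing is added, this step's barrier at B3LYP-D3(BJ)/def2-SVP is 0.9 kcal/mol off the one at ωB97M-V/def2-TZVP; after the median is added the sum, 2.4 kcal/mol, stands 0.0 kcal/mol away, within the allowance. This step is itself among the 54 steps counted.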